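`O=[S:5]1(=O)[CH2:1][CH:7]=[CH:3][CH:2]=[C:8](C(F)(F)F)[CH2:4]1>>O=[S:5]=O.FC(F)(F)[C:8](/[CH:2]=[CH:3]\[CH:7]=[CH2:1])=[CH2:4]`

`COC(=O)[C:8]1=[CH:2][CH:3]=[CH:7][CH2:1][S:5](=O)(=O)[CH2:4]1>>COC(=O)[C:8](/[CH:2]=[CH:3]\[CH:7]=[CH2:1])=[CH2:4].O=[S:5]=O`

Taken from left to right as drawn, each of the two reactions is a cheletropic loss of sulfur dioxide from a 2,7-dihydrothiepine 1,1-dioxide to a hexa-1,3,5-triene whose middle double bond is cis along the chain.

The single change between the two structures is the group on C8: trifluoromethyl in the trifluoromethyl member, methoxycarbonyl in the methoxycarbonyl member. Each left-hand side is one molecule with a seven-membered ring. Its ring sulfur, S5, bears two oxygens and is bonded to two methylene carbons, C1 and C4, and the carbon chain between these runs C1, C7, C3, C2, C8, C4. Each right-hand side is two molecules: sulfur dioxide, which holds S5 and its two oxygens, and an open-chain triene with C1 and C4 as its two methylene ends. The bond C1-S5 breaks, the bond C4-S5 breaks, and the ring is gone. C1-C7 rises to a double bond, C3-C2 rises to a double bond and C8-C4 rises to a double bond; C7-C3 drops to a single bond and C2-C8 drops to a single bond. The changed group stands on C8 on both sides: a ring carbon on the left-hand side, an inner carbon of the triene on the right-hand side. C8 is itself an atom whose bonds change, and its neighbour C4 is bonded to S5 on the left-hand side alone.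

For both members the reaction energy is taken between the separate, relaxed molecules of the two sides, right-hand side less left-hand side; neither the kind of energy nor the level changes: each number is an electronic reaction energy at B3LYP-D3(BJ)/def2-SVP; lower means further towards the negative; at 1.0 kcal/mol or less apart, two reaction energies are too close to call; reactants and products keep their gas-phase structures, and the solvent model is applied to these in a single-point calculation.

In the gas phase the reaction energy of the trifluoromethyl member is 14.1 kcal/mol and that of the methoxycarbonyl member 18.1 kcal/mol; the difference comes to 4.0 kcal/mol, and the lower value belongs to the trifluoromethyl member.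

The reaction energies in a conductor-like polarizable continuum model of acetonitrile are 17.7 kcal/mol (the trifluoromethyl member) and 20.3 kcal/mol (the methoxycarbonyl member), so that the trifluoromethyl member lies 2.6 kcal/mol lower.

The methoxycarbonyl member's reaction energy less the trifluoromethyl member's equals the energy of an exchange on paper, in which the methoxycarbonyl member's reaction runs forwards and the trifluoromethyl member's backwards.

From the gas phase to the conductor-like model of acetonitrile, +3.6 kcal/mol is the shift of the trifluoromethyl member's reaction energy and +2.2 kcal/mol that of the methoxycarbonyl member's; the difference was +4.0 kcal/mol and becomes +2.6 kcal/mol: a change of 1.4 kcal/mol.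

From 92 reactions of this class 128 pairs were formed and counted: one reaction energy shifts by 3.0 kcal/mol and a pair's difference by 0.4 kcal/mol (median sizes); in eight pairs out of ten the difference changes by 0.7 kcal/mol at most; a lower member can be named in the gas phase in 82 pairs: in the conductor-like model of acetonitrile the same member is lower in 70, the other in none, and the call is too close in 12; this pair is one of the pairs counted for the class.

Looking ahead to the next pair of this class, take the difference in the conductor-like model of acetonitrile to be its value in the gas phase: within 0.7 kcal/mol of that value eight times out of ten; the ranking is kept in 70 of 82 ranked pairs; a difference changes by 0.4 kcal/mol in the median, a reaction energy on its own shifts by 3.0 kcal/mol: at least twice as much; the 0.7 kcal/mol reflects how the differences scatter, not how accurate the continuum model is.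

This pair's own difference changes by 1.4 kcal/mol between the two settings, outside the rule's 0.7 kcal/mol; and the trifluoromethyl member keeps the lower reaction energy from the gas phase to the conductor-like model of acetonitrile.

How often such an estimate holds was counted on some computed cases of the class; for further cases it may hold less often.

B3LYP-D3(BJ)/def2-SVP puts the gas-phase reaction energies too low: on the same geometries ωB97M-V/def2-TZVP gives +22.8 kcal/mol for the trifluoromethyl member and +24.7 kcal/mol for the methoxycarbonyl member. In acetonitrile, by the same solvent shifts as above, they become +26.4 kcal/mol for the trifluoromethyl member and +26.9 kcal/mol for the methoxycarbonyl member, so there the two reaction energies are too close to rank.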